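At the reactant end of the path, before any bond has started to change, two separate molecules meet in this reaction: `COC(=O)C[C:2]#[N+:6][S-:9].c1cc([CH:5]=[CH2:1])cs1>>COC(=O)C[C:2]1=[N:6][S:9][C@@H:5](c2ccsc2)[CH2:1]1`. As drawn, from left to right, this step is a 1,3-dipolar cycloaddition of a nitrile sulfide to an alkene.

What is the nitrile sulfide, atom by atom? It is `COC(=O)C[C:2]#[N+:6][S-:9]`. Its reacting unit is a chain of three atoms. C2 is triple-bonded to N6, N6 is bonded to S9, N6 carries the formal positive charge and S9 carries the formal negative charge.

What does that unit bear? S9 is a terminal atom and carries no substituent. C2 carries a methylene group, and that methylene group carries a methyl ester. The carbonyl carbon of the ester is therefore one carbon removed from C2.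

What is the alkene? It is `[CH2:1]=[CH:5]c1ccsc1`, a vinyl group on a thiophene ring. C1 and C5 are joined by the double bond. C1 is the methylene end, with two hydrogens and no other substituent. C5 carries one hydrogen and the thiophene ring, attached directly through a ring carbon. That ring carbon is separated from the ring sulfur by one further ring carbon.

Which bonds change as drawn? Two bonds form. The new bond C2-C1 joins the carbon end of the three-atom unit to the methylene end of the alkene. The new bond S9-C5 joins the sulfur end to the carbon that bears the thiophene ring. C1-C5 drops to a single bond. C2-N6 goes from the triple bond of the reactant to a double bond.

What stands at the product end? The product is `COC(=O)C[C:2]1=[N:6][S:9][C@@H:5](c2ccsc2)[CH2:1]1`. Its new ring has five atoms, which run C2, N6, S9, C5 and C1 and back to C2. Both formal charges are gone. C2 keeps the methylene group with the ester and is double-bonded to N6. C1 is now a ring methylene between C2 and C5. C5 is a stereocentre as drawn, bearing S9, C1, one hydrogen and the thiophene ring. The ester group and the thiophene ring are drawn alike on both sides of the arrow.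

A bond's progress is the share made of its change in Wiberg bond order from end to end of the path; the energies, electronic, in the gas phase, at B3LYP-D3(BJ)/def2-SVP, count from the complex of the two partners. 12.0 kcal/mol up to the saddle point, -35.2 kcal/mol from end to end of the path. At the saddle point C2-C1 measures 2.19 Å (bond order 0.30) and S9-C5 measures 3.00 Å (bond order 0.18).

On the mean the two forming bonds have come 25% of their way at the saddle point; the 410 steps of its class computed alike show a median of 27%, eight of ten between 22% and 32%: this step lies inside that span. Up to a reaction energy of -33.6 kcal/mol, their median, these steps make up the more downhill half, with saddle points at a median of 26%; the other half at 29%: in this class the bonds have come less far at the saddle points of the more downhill steps; this step is of the more downhill half. Three classes computed alike, in the order of their median reaction energies, each with that median and with the median of how far the bonds have come at its saddle points: this step's own class, 410 steps: -33.6 kcal/mol, 27%; 37 steps of the kind a transfer of two hydrogens from formic acid to an imine, drawn as one step: -17.3 kcal/mol, 50%; 74 steps of the kind a loss of dinitrogen from a 2,5-disubstituted tetrazole to a nitrile imine: +20.4 kcal/mol, 68%. Eight of ten or more of the steps of this step's class keep within 5 points of its median; allow for as much on a next step of the class; less far the more downhill that next step is. On the same geometries the more reliable ωB97M-V/def2-TZVP gives this step a barrier of 16.6 kcal/mol and a reaction energy of -44.7 kcal/mol. At ωB97M-V/def2-TZVP the median reaction energy for this step's class would be about -44 kcal/mol in place of -33.6 kcal/mol.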